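In `C/[CH:5]=[CH:1]/[CH2:2][SiH3:7]>>C[C@H:5]([CH:1]=[CH2:2])[SiH3:7]`, the groups around the reacting atoms can be read directly from the drawing. On the left, the silyl group, Si7 with its three hydrogens, is bonded to the methylene carbon C2. C2 is joined to C1, and C1 is doubly bonded to C5, which carries one hydrogen and the methyl group. The double bond is drawn trans, with the methyl group on one side and the silyl-bearing methylene on the other. On the right, the four carbons still form one unbranched chain, and Si7 is now bonded to C5. C5 now bears four different groups, namely hydrogen, methyl, silyl and the vinyl group made of C1 and C2, so it is a stereocentre, and the product is drawn as one of its two mirror forms. C2 keeps its two hydrogens and becomes the terminal carbon of a double bond. No carbon-hydrogen bond is touched: every hydrogen stays on the atom that holds it on the left. No atom enters or leaves, so the two sides are isomers and the step is a rearrangement within one molecule. Reading across the arrow, Si7 has passed from one end of the three-carbon unit C2, C1, C5 to the other end. The drawing therefore demands one bond formed at silicon and one broken at silicon, while the carbon-carbon double bond passes from C1 and C5 to C2 and C1. Si7 is the only atom that exchanges one bonded neighbour for another in this step.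

No structure was relaxed in a solvent: each number there rests on single points at the gas-phase geometries and is set against the gas phase; energies are electronic, at B3LYP-D3(BJ)/def2-SVP, the barrier counted from the minimum at the reactant end of the path; 0.5 kcal/mol or less counts as about the same. The calculation gives the transfer of Si7 from C2 to C5 a barrier of 51.0 kcal/mol in the gas phase. Acetonitrile lowers the barrier by 0.7 kcal/mol in the conductor-like model and lowers it by 0.5 kcal/mol in SMD: the second counts as about the same as in the gas phase. Toluene lowers the barrier by 0.4 kcal/mol in the conductor-like model and raises it by 0.1 kcal/mol in SMD: both count as about the same as in the gas phase. Acetonitrile and toluene leave the barrier about where the other does, 0.3 kcal/mol apart, both in the conductor-like model. By charge is meant the IAO charge. The labelled atoms are the silicon Si7 and the three carbons C2, C1 and C5 as drawn: the Si7-C5 bond forms, the Si7-C2 bond breaks, C2-C1 rises to a double bond and C1-C5 drops to a single bond. The labelled atoms bear 0.20 e more charge, whatever its sign, at the transition state than at the reactant end of the path. Take 100 steps computed alike whose labelled atoms bear over 0.10 e more charge, signs aside, at the transition state: acetonitrile in the conductor-like model lowers the barrier in 62 of them, leaves it about the same in 21 and raises it in 17; this step is among the 62 with the lower barrier; in SMD acetonitrile leaves this step's barrier about the same.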